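Which bonds does the step `[CH:9]#[N+:7][CH2-:3].C[C:1]#[C:8]c1cccc(Cl)c1>>C[C:1]1=[C:8](c2cccc(Cl)c2)[CH:9]=[N:7][CH2:3]1` make and break, between which atoms, and what stands at those atoms?

The step drawn here, read from left to right, is a 1,3-dipolar cycloaddition of a nitrile ylide to an alkyne.

Two bonds have to be made, C9-C8 and C3-C1, and none of the drawn bonds is lost outright. The left side holds two molecules. The first, `[CH:9]#[N+:7][CH2-:3]`, is the nitrile ylide. Its two ends are C9, a carbon with one hydrogen, and C3, a methylene end with a formal negative charge; the formal positive charge stands on the central N7. The second, `C[C:1]#[C:8]c1cccc(Cl)c1`, is an alkyne whose triple bond C8-C1 has a methyl group on C1 and a meta-chlorophenyl group on C8. The right side holds one molecule, `C[C:1]1=[C:8](c2cccc(Cl)c2)[CH:9]=[N:7][CH2:3]1`, a five-membered ring containing one nitrogen. In it, C9-C8 joins the hydrogen-bearing end of the ylide to the alkyne carbon with the meta-chlorophenyl group, and C3-C1 joins the methylene end to the alkyne carbon with the methyl group. C8-C1 is drawn there as a double bond, and the carbon-nitrogen triple bond of the ylide is also drawn as a double bond. The formal charges on N7 and C3 are gone.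

The geometries, the harmonic frequencies and the energies all come from one level, B3LYP-D3(BJ)/def2-SVP in the gas phase; in this class two molecules become one; each reaction energy is the difference between the separate, relaxed molecules of the two sides: what the product side has, less what the reactant side has; 298.15 K, every species an ideal gas at 1 atm. In electronic energy the reaction energy is -89.4 kcal/mol, in free energy -69.3 kcal/mol: this step's correction comes to +20.1 kcal/mol. Two molecules end as one, so free motion has turned into vibration: the entropy term alone comes to +15.8 kcal/mol; zero-point energy and thermal enthalpy make up the other +4.3 kcal/mol of the correction. Across all classes, over 22,021 computed steps in which two molecules become one (none larger than 28 non-hydrogen atoms), the correction has a median of +18.1 kcal/mol, and four in five lie between +16.1 kcal/mol and +19.7 kcal/mol; for a similar step of a class not counted here: add 18.1 kcal/mol to its electronic reaction energy; margin 2.0 kcal/mol. That count is mostly of cycloadditions, though, and a whole class of any kind can lie outside its margin, often at about 15 kcal/mol. In this one class 296 steps are counted: median correction +19.5 kcal/mol, four fifths of them between +18.7 kcal/mol and +20.5 kcal/mol; this step lies inside that range. The class's rule gives a further step's reaction energy in free energy as its electronic reaction energy plus 19.5 kcal/mol, give or take 1.0 kcal/mol, that range's farthest reach from its median; the two margins come from how far the corrections scatter; the error of the level itself is in neither. For this step the count of molecules alone leads to -71.3 kcal/mol, the calculation to -69.3 kcal/mol: a gap of 2.0 kcal/mol, inside the count's margin of 2.0 kcal/mol. The class's rule, worked likewise: -89.4 kcal/mol plus 19.5 kcal/mol gives -69.9 kcal/mol, 0.6 kcal/mol from the computed -69.3 kcal/mol, inside the class's margin of 1.0 kcal/mol; here the class's rule comes nearer.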